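`[Pd+:1]<-1(<-[N:3](/c2c(cccc2C)C)=C(C)\C(C)=[N:2]1\c1c(cccc1C)C)[CH2:4][CH2:6]c1c(/C=C/C(=O)/C=C/c2ccc(N(C)C)cc2)c(ccc1)Cl`

Next to Pd1 sit N2 and N3, each bearing a dimethylphenyl ring, and C4, the end of a chain that runs to C6 and an aryl ring with a dienone arm and a chloride. Here is the step, for you to keep beside this note: `[Pd+:1]<-1(<-[N:3](/c2c(cccc2C)C)=C(C)\C(C)=[N:2]1\c1c(cccc1C)C)[CH2:4][CH2:6]c1c(/C=C/C(=O)/C=C/c2ccc(N(C)C)cc2)c(ccc1)Cl>>[PdH+:1]<-1<-2(<-[CH2:4]=[CH:6]1c1cccc(Cl)c1/C=C/C(=O)/C=C/c1ccc(cc1)N(C)C)<-[N:3](/c1c(cccc1C)C)=C(C)\C(C)=[N:2]2\c1c(cccc1C)C`

The step is a beta-hydride elimination at cationic palladium. The ligands of Pd1 at the start include a diaryl diimine. Both geometries and energies were produced by a neural network potential named OrbMol v2. Arrows mark ligand atoms that lend electrons to the metal, and arrows from neighbouring carbons stand for one side-on hold. At the start H6 and C6 are held by Pd1 in an agostic contact, which the drawing leaves out. In the drawing Pd1-H6 forms while C6-H6 breaks; C6 joins Pd1 as part of the bound alkene. The system carries a single positive charge, with no counterion. On Pd1, C4 lies opposite N2 at the start and the former H6 opposite N3 at the end; forms with the ligands rearranged were left out.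

The forecast saw a note on the starting form, the drawing and the kind of step, and no number. The forecaster read the start as an already chelated cation with C6-H6 leaning into the open site, stretched before anything happened, and judged that H6 had only to slide from C6 onto the metal while C4-C6 tightened towards a side-on alkene. The diimine struck the forecaster as a weak donor that left the metal hungry for electrons, which favoured the agostic resting state and left the terminal hydride only a little less comfortable, and the dimethylaryl wings were expected to stay put during so small an in-plane motion. The aryl ring on C6 counted as a help, since the new alkene gained conjugation, but the forecaster reasoned that the dienone arm and the chloride beside it turned the ring out of the alkene plane, which took back part of that gain and added strain beside the metal, while the distant amino group did little. Shifts of this sort at cationic palladium tended to run over low barriers, and the forecaster committed to a low figure. The saddle was placed late, with the metal-hydrogen bond almost formed and C6-H6 well stretched.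

OrbMol v2 approximates ωB97M-V/def2-TZVPD; a small network trained at this level on like steps corrected its electronic energies. Electronic energies contain no zero-point energy, while a hydrogen moves in this step. Values are gas-phase electronic energy, counted from the starting minimum. The computation returns a barrier of 3.5 kcal/mol. A single starting conformer underlies the barrier. The forecast of 6.0 kcal/mol for the barrier turned out 2.5 kcal/mol too high. End minus start comes to -0.1 kcal/mol, and the two count as level.

Now the hydrogen itself. In the starting form C6-H6 is 1.25 Å, at the top of the barrier 1.71 Å. The guess of 1.55 Å for C6-H6 at the saddle point ended up 0.16 Å too short. Pd1-H6 moves from 1.54 Å at the top of the barrier to 1.51 Å in the final form. For Pd1-H6 at the transition state the forecast stood at 1.58 Å, 0.04 Å too long.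

The rest of the frame moves with it. Pd1-C6 is 2.28 Å in the starting form and 2.25 Å at the top of the barrier. In the starting form C4-C6 is 1.47 Å, at the top of the barrier 1.40 Å, in the final form 1.37 Å. Pd1-C4 stands at 2.09 Å at the top of the barrier, against 2.00 Å in the starting form and 2.20 Å in the final form. Pd1-N2 is 2.16 Å in the starting form, 2.10 Å at the top of the barrier and 2.08 Å in the final form. In the starting form Pd1-N3 is 2.06 Å, at the top of the barrier 2.13 Å, in the final form 2.18 Å.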